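You have an aldehyde in front of you, with a methyl group on each carbon of the double bond next to the aldehyde group: `C/[CH:9]=[C:2](/C)[CH:4]=O>>C[CH2:9][C:2](C)=[C:4]=O`. The class of this step gathers steps that start from one molecule, drawn from a public data set and recomputed at one level, in each of which, as here, a carbon-hydrogen bond forms, a carbon-hydrogen bond breaks, a carbon-carbon single bond becomes a double bond and a carbon-carbon double bond becomes a single bond. Membership goes by the changing bonds and by which of them share an atom, not by what else the molecule bears; the largest member has 8 non-hydrogen atoms.

What do you find at each reacting atom? C4 is the aldehyde carbon: it bears the oxygen, the hydrogen H4 and a single bond to C2. C2 bears a methyl group and stands in the double bond to C9. C9 bears a methyl group and one hydrogen. Which bonds change? C4-H4 breaks and C9-H4 forms. C4 and C9 share C2 as their neighbour, so H4 changes partner across one carbon atom. In the same step C2-C4 rises to a double bond and C2-C9 drops to a single bond. And the saddle point? There C2, C4, C9 and H4, the reacting atoms, form a ring of four atoms. What is the product? It is a ketene: C4 now bears its oxygen and C2, each by a double bond, and C9, with the former H4, a second hydrogen and its methyl group, is the methylene carbon of an ethyl group on C2.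

Measured from the minimum at the reactant end of the path, the two barriers share one level, B3LYP-D3(BJ)/def2-SVP in the gas phase, which also gave geometries and harmonic frequencies; in this class one molecule passes through the saddle point. Vibrations keep half a quantum each even at absolute zero: the zero-point energy; its change on the way to the saddle point goes into the barrier. For this step the calculation gives 70.8 kcal/mol in electronic energy and 67.1 kcal/mol with zero-point energy: its correction is -3.7 kcal/mol. Among 194 steps of this class the correction runs from -4.6 kcal/mol to -3.4 kcal/mol in four cases of five, with -4.1 kcal/mol as its median; the step told here lies inside that range. An estimate for a further step of the class: its electronic barrier with 4.1 kcal/mol taken off, give or take 0.7 kcal/mol; at least four counted steps in five bear that out. Tried on this step: 70.8 kcal/mol with 4.1 kcal/mol taken off comes to 66.7 kcal/mol; the calculation gives 67.1 kcal/mol: 0.4 kcal/mol off, inside the margin.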